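`FC(F)(F)[C:8](=[CH:1]/[CH3:5])/[CH:2]=[CH:4]/c1ccccc1`

Take nothing on trust and start from the drawing. H5-C4 must form and H5-C5 must break in `FC(F)(F)[C:8](=[CH:1]/[CH3:5])/[CH:2]=[CH:4]/c1ccccc1>>FC(F)(F)/[C:8]([CH:1]=[CH2:5])=[CH:2]/[CH2:4]c1ccccc1`. As drawn, from left to right, this step is a [1,5]-sigmatropic hydrogen shift.

Read the chain atom by atom. C5 is a methyl carbon bonded to C1, C1 is double-bonded to C8, C8 carries the trifluoromethyl group and is bonded to C2, and C2 is double-bonded to C4, which carries the phenyl ring. Five carbon atoms lie in that chain, C5, C1, C8, C2 and C4, and H5 has to leave one end of it for the other. The drawing asks for changes along the chain as well: C5-C1 rises to a double bond, C1-C8 drops to a single bond, C8-C2 rises to a double bond and C2-C4 drops to a single bond. On the right of the arrow, C5 is a terminal methylene carbon and C4 a methylene carbon bonded to the phenyl ring. The phenyl ring and the trifluoromethyl group stay as drawn on both sides.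

A sceptic wants the terms of any claim stated: the level is B3LYP-D3(BJ)/def2-SVP in the gas phase and the energies are given in electronic energy, unless something else is named; a barrier is counted from the minimum at the reactant end of the path. Bond orders are Wiberg bond orders in the IAO basis.

Now H5 itself: where does it stand between C5 and C4? At 3% of the stretch of the path in which the bonds change the electronic energy at B3LYP-D3(BJ)/def2-SVP in the gas phase is 15.5 kcal/mol above the minimum at the reactant end of the path, with H5-C4 at 2.01 Å (bond order 0.05), H5-C5 at 1.11 Å (0.89).

Where does the transition state lie on the way from C5 to C4? The transition state comes at 47% of the stretch of the path in which the bonds change. Judged by how far the bond changes have come, the transition state is central.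

How high is that saddle for H5? The calculation gives a 35.6 kcal/mol barrier in electronic energy above the minimum at the reactant end of the path at B3LYP-D3(BJ)/def2-SVP in the gas phase, and beside it stands a 38.4 kcal/mol barrier in electronic energy above the minimum at the reactant end of the path at ωB97M-V/def2-TZVP//B3LYP-D3(BJ)/def2-SVP in the gas phase.

Does either bond to H5 run ahead of the other? Along the path H5-C5 and H5-C4 change together. And at the saddle, is H5-C5 or H5-C4 the further on? At the transition state, H5-C5 and H5-C4 are about equally far along.

Does the path from C5 to C4 break into stages? Along the path the bonds change in one stage.

Look past the saddle at H5 again: which of C5 and C4 holds it now? At 50% of the stretch of the path in which the bonds change the electronic energy at B3LYP-D3(BJ)/def2-SVP in the gas phase is 35.3 kcal/mol above the minimum at the reactant end of the path, with H5-C4 at 1.37 Å (bond order 0.52), H5-C5 at 1.50 Å (0.38). At 50% of that stretch the path is not yet at its end: the energy there lies 27.8 kcal/mol above the minimum at the product end of the path. The step comes with a reaction energy of 7.5 kcal/mol in electronic energy between the minima at the two ends of the path at B3LYP-D3(BJ)/def2-SVP in the gas phase.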